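You have two partners here, and the groups on their reacting atoms can be read straight off the drawing: `COC(=O)[N-:4][N+:2](C)=[CH2:6].CC(=O)[C:8]#[CH:3]>>COC(=O)[N:4]1[N:2](C)[CH2:6][CH:3]=[C:8]1C(C)=O`. As drawn, from left to right, this step is a 1,3-dipolar cycloaddition of an azomethine imine to an alkyne. What sits at the ends of the dipole? In the azomethine imine, N4 carries the formal negative charge and a methoxycarbonyl group, while C6 is a methylene end, double-bonded to N2, and N2 carries the formal positive charge and a methyl group. And the alkyne? C8 carries an acetyl group and C3 a single hydrogen, which makes this a terminal alkyne. What stands on the product side? You find one molecule, a five-membered ring with two neighbouring nitrogens and one carbon-carbon double bond, uncharged as drawn. Which bonds are new? C6-C3 forms, joining the methylene end to the alkyne carbon with the hydrogen, and N4-C8 forms, joining the negatively charged nitrogen to the alkyne carbon with the acetyl group. Which bonds are gone? No atoms part company, but C6-N2 drops to a single bond, and the triple bond C3-C8 becomes a double bond. The acetyl group and the methoxycarbonyl group now stand on neighbouring ring atoms, C8 and N4. The two reaction energies told here are taken between the separate, relaxed molecules of the two sides, as the product side's energy less the reactant side's; energies, geometries and harmonic frequencies alike come from B3LYP-D3(BJ)/def2-SVP, gas phase; the class is one in which two molecules become one. A correction of +4.4 kcal/mol leads from this step's reaction energy of -70.7 kcal/mol in electronic energy to -66.3 kcal/mol with zero-point energy. Every vibration keeps some energy even at absolute zero, its zero-point energy; where two molecules join, part of their translation and rotation turns into new vibrations, which add to the product side's zero-point energy. Over all 22,029 computed steps in which two molecules become one, whatever their class, none larger than 28 non-hydrogen atoms, the correction has a median of +4.5 kcal/mol, and four in five lie between +3.4 kcal/mol and +5.6 kcal/mol; where no class is known, add 4.5 kcal/mol to the electronic reaction energy and keep a margin of 1.1 kcal/mol. That count is mostly of cycloadditions, though, and a whole class of any kind can lie outside its margin. Set apart as this class, 137 counted steps show a median correction of +4.4 kcal/mol, with +4.0 kcal/mol to +4.7 kcal/mol for four in five; the step told here stands inside that range. The reaction energy with zero-point energy of a further step of this class is estimated by its electronic reaction energy plus 4.4 kcal/mol, the margin being 0.4 kcal/mol, that range's farthest reach from its median; neither margin says how accurate a reaction energy is at this level: each measures the spread of the correction. For this step the coarser estimate is -66.2 kcal/mol, the computed value -66.3 kcal/mol: 0.1 kcal/mol away, inside the coarser rule's margin of 1.1 kcal/mol. With the class's median, -70.7 kcal/mol plus 4.4 kcal/mol, the estimate for this step, -66.3 kcal/mol, meets the computed value to the tenth; here the class's rule comes nearer.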